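This case concerns one reaction path, read from its reactant end. At that end stand two molecules, the nitrone `CC(=O)/[CH:9]=[N+:2](/C)[O-:8]` and the alkene `CS(=O)(=O)/[CH:4]=[CH:6]/C`. In the nitrone, C9 and N2 are joined by a double bond, N2 carries a formal positive charge and a methyl group, and O8, bonded to N2, carries a formal negative charge. C9 bears one hydrogen and an acetyl group. In the alkene, C4 and C6 are joined by a double bond; C4 bears a methylsulfonyl group and C6 a methyl group. The reaction under discussion is `CC(=O)/[CH:9]=[N+:2](/C)[O-:8].CS(=O)(=O)/[CH:4]=[CH:6]/C>>CC(=O)[C@H:9]1[N:2](C)[O:8][C@@H:6](C)[C@@H:4]1S(C)(=O)=O`. The step drawn here, read from left to right, is a 1,3-dipolar cycloaddition of a nitrone to an alkene.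

The drawn product has a ring of five atoms: C9, N2, O8, C6 and C4. Two bonds form to close it, C9-C4 and O8-C6. C9-N2 drops to a single bond, and C4-C6 drops to a single bond. The drawn product carries neither of the formal charges. The acetyl, methylsulfonyl and methyl groups stay on the atoms that bear them. The transition state of this path is endo, with the methylsulfonyl group as the reference group on the alkene, and s-cis at the carbonyl group on C9.

Three matters are open: where the transition state lies, how high it stands, and how it is to be classed. Unless something else is named, an energy here is an electronic energy at B3LYP-D3(BJ)/def2-SVP in the gas phase and a barrier is counted from the complex of the two partners. The bond orders are of Wiberg's kind, in the IAO basis and the charges are IAO charges.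

The atoms to look at are C9 and C4, and O8 and C6. 4% into the stretch of the path in which the bonds change, the electronic energy at B3LYP-D3(BJ)/def2-SVP in the gas phase stands at 4.3 kcal/mol above the complex of the two partners; C9-C4 is 2.83 Å long (bond order 0.04), O8-C6 is 2.44 Å long (0.08).

Where does the transition state lie? The transition state is reached at 57% of the stretch of the path in which the bonds change. What are the lengths and bond orders of C9-C4 and O8-C6 there? 57% into the stretch of the path in which the bonds change, the electronic energy at B3LYP-D3(BJ)/def2-SVP in the gas phase stands at 14.5 kcal/mol above the complex of the two partners; C9-C4 is 2.24 Å long (bond order 0.35), O8-C6 is 1.84 Å long (0.52).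

How high does the transition state stand? The calculation gives a 14.5 kcal/mol barrier at B3LYP-D3(BJ)/def2-SVP in the gas phase, in electronic energy, above the complex of the two partners, set beside a 14.7 kcal/mol barrier at ωB97M-V/def2-TZVP//B3LYP-D3(BJ)/def2-SVP in the gas phase, in electronic energy, above the complex of the two partners.

How is the transition state to be classed? Judged by how far the bond changes have come at the transition state, 45% on average (under 40% early, over 60% late), the transition state is central; the per cent of the stretch says where it lies on the way, which is another measure. Along the path the bonds change in one stage.

Attention now passes to the same atom pairs, C9 with C4 and O8 with C6, on the product side of the transition state. 98% into the stretch of the path in which the bonds change, the electronic energy at B3LYP-D3(BJ)/def2-SVP in the gas phase stands at 5.1 kcal/mol below the complex of the two partners; C9-C4 is 1.68 Å long (bond order 0.86), O8-C6 is 1.47 Å long (0.91). From the point at 98% of that stretch the energy has 7.9 kcal/mol yet to fall to the minimum at the product end of the path. The step carries a reaction energy of -13.0 kcal/mol at B3LYP-D3(BJ)/def2-SVP in the gas phase, in electronic energy, between the minima at the two ends of the path.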